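`CC[CH:4]=[C:1]=O.C1C[CH:6]=[CH:2]O1`

Two bonds have to be made, C4-C2 and C1-C6, and no bond of either molecule has to be broken outright. The reactants are `CC[CH:4]=[C:1]=O` and `C1C[CH:6]=[CH:2]O1`. In the former, C4 carries the ethyl group and is doubly bonded to C1, which is itself doubly bonded to oxygen. In the latter, C6 and C2 are joined by the double bond of a five-membered ring, and C2 is also attached to the ring oxygen. In the product `CC[C@H:4]1[C:1](=O)[C@@H:6]2CCO[C@H:2]12` the atoms C4, C1, C6 and C2 make up a four-membered ring, C1 keeps its carbonyl oxygen, and the new ring shares an edge with the oxygen-containing ring. As drawn, C4-C1 drops to a single bond, and C6-C2 drops to a single bond.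

The saddle point of this step and the minima on both sides were optimised at B3LYP-D3(BJ)/def2-SVP in the gas phase; each further level enters as a single point on those geometries. How high is the barrier at the geometry's own level, and what does each of the other levels give for it? How does the reaction energy come out at each of them? For all energies that follow, barriers are counted from the separated molecules; unless something else is named they are given in electronic energy, in the gas phase, at B3LYP-D3(BJ)/def2-SVP.

According to the calculation, on the geometries optimised at B3LYP-D3(BJ)/def2-SVP, the saddle point's and those of the minima on both sides, the barrier in electronic energy above the separated molecules in the gas phase comes to 11.6 kcal/mol at B3LYP-D3(BJ)/def2-SVP, 10.4 kcal/mol at B3LYP-D3(BJ)/6-31G(d), 17.4 kcal/mol at ωB97M-V/def2-TZVP and 16.9 kcal/mol at ωB97X-D/def2-TZVP.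

Next come the reaction energies. The geometry's own level yields a reaction energy of -28.8 kcal/mol in electronic energy between the separate, relaxed molecules of the two sides at B3LYP-D3(BJ)/def2-SVP in the gas phase. With the second basis set the result is a reaction energy of -30.0 kcal/mol in electronic energy between the separate, relaxed molecules of the two sides at B3LYP-D3(BJ)/6-31G(d)//B3LYP-D3(BJ)/def2-SVP in the gas phase. The third level in the series returns a reaction energy of -28.9 kcal/mol in electronic energy between the separate, relaxed molecules of the two sides at ωB97M-V/def2-TZVP//B3LYP-D3(BJ)/def2-SVP in the gas phase. The fourth has a reaction energy of -28.5 kcal/mol in electronic energy between the separate, relaxed molecules of the two sides at ωB97X-D/def2-TZVP//B3LYP-D3(BJ)/def2-SVP in the gas phase.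

There remain the shifts of the barrier against the geometry's own level, taken in the same order of levels. Going from B3LYP-D3(BJ)/def2-SVP to B3LYP-D3(BJ)/6-31G(d)//B3LYP-D3(BJ)/def2-SVP, in electronic energy in the gas phase, lowers the barrier, counted from the separated molecules, by 1.2 kcal/mol. Going from B3LYP-D3(BJ)/def2-SVP to ωB97M-V/def2-TZVP//B3LYP-D3(BJ)/def2-SVP, in electronic energy in the gas phase, raises the barrier, counted from the separated molecules, by 5.7 kcal/mol. Going from B3LYP-D3(BJ)/def2-SVP to ωB97X-D/def2-TZVP//B3LYP-D3(BJ)/def2-SVP, in electronic energy in the gas phase, raises the barrier, counted from the separated molecules, by 5.3 kcal/mol.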